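Can you walk me through this step, atom by atom, starting from the drawing?

Gladly, and we begin with the groups on the reacting atoms, as the drawing gives them: `C[C:6]#[N+:7][CH2-:9].C[C:1]([N+](=O)[O-])=[CH2:2]>>C[C:6]1=[N:7][CH2:9][CH2:2][C@@:1]1(C)[N+](=O)[O-]`. The step drawn here, read from left to right, is a 1,3-dipolar cycloaddition of a nitrile ylide to an alkene.

In the nitrile ylide, the reacting ends are C6 and C9, with N7 between them. C6 carries a methyl group and is joined to N7 by a triple bond. The formal positive charge stands on N7, and the formal negative charge stands on C9, a methylene end. In the alkene, a double bond joins C1 and C2. C1 carries a methyl group and a nitro group, and C2 is a methylene end.

On the product side, two bonds are new. C6-C1 forms between the ylide's methyl-bearing carbon and the alkene carbon with the nitro group. C9-C2 forms between the two methylene ends. C1-C2 drops to a single bond. The triple bond of the ylide appears in the product as a carbon-nitrogen double bond, and the formal charges on its carbon and nitrogen are gone. The product is one molecule with a five-membered ring, and that ring holds one nitrogen atom. Its drawing gives C1 a single configuration as a stereocentre.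

Throughout this class two molecules become one; for both reaction energies the reactant side's energy is taken off the product side's: a difference between the separate, relaxed molecules of the two sides; energies, geometries and harmonic frequencies alike come from B3LYP-D3(BJ)/def2-SVP, gas phase. The electronic reaction energy of this step, -72.5 kcal/mol, becomes -66.6 kcal/mol with zero-point energy: the correction amounts to +5.9 kcal/mol. Every vibration keeps some energy even at absolute zero, its zero-point energy; two molecules end as one, so free motion has turned into further vibrations, and the product side holds more zero-point energy. Over 22,029 computed steps of every class in which two molecules become one (up to 28 non-hydrogen atoms), +4.5 kcal/mol is the median correction, and from +3.4 kcal/mol to +5.6 kcal/mol lie four in five; without a class to go by, the estimate is the electronic reaction energy plus 4.5 kcal/mol, give or take 1.1 kcal/mol. That count is mostly of cycloadditions, though, and a whole class of any kind can lie outside its margin. Within the class, over 262 counted steps, the correction has its median at +6.1 kcal/mol; +5.6 kcal/mol to +6.6 kcal/mol holds four of five; this step lies inside that range. Knowing the class sharpens the estimate: add 6.1 kcal/mol to the electronic reaction energy of a further step to reach the one with zero-point energy, margin 0.5 kcal/mol (how far that range reaches from its median); what the margin covers is the correction's spread, not the error of a reaction energy. For this step the coarser estimate is -68.0 kcal/mol, the computed value -66.6 kcal/mol: 1.4 kcal/mol away, outside the coarser rule's margin of 1.1 kcal/mol. By the class's median, -72.5 kcal/mol plus 6.1 kcal/mol, the estimate for this step is -66.4 kcal/mol: a gap of 0.2 kcal/mol to the computed -66.6 kcal/mol, inside the class's margin of 0.5 kcal/mol; on this step the class's rule is the closer of the two.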